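What can be read off the structures as drawn, before any energy is asked for? The nitrone `C=C/[CH:5]=[N+:8](/C)[O-:2]` carries a vinyl group on C5 and a methyl group on N8. It adds to the alkyne `CN(C)C(=O)C[C:3]#[CH:9]` in `C=C/[CH:5]=[N+:8](/C)[O-:2].CN(C)C(=O)C[C:3]#[CH:9]>>C=C[C@H:5]1[N:8](C)[O:2][CH:9]=[C:3]1CC(=O)N(C)C`. C5-C3 and O2-C9 form, and the product ring has five atoms: C5, N8, O2, C9 and C3. The second alkyne, `[CH:9]#[C:3]COCC`, takes the same path. The one change sits in the side chain on C3, where a methylene carbon bears the dimethylamide group in the dimethylcarbamoyl member and the ether oxygen in the ethoxy member. Neither group stands on a reacting atom, and one methylene carbon lies between each group and C3.

What should so distant a change do? The forecaster reasoned that each group would reach the triple bond only by induction and through space. It expected both groups to speed the addition a little and by comparable amounts. The forecaster argued that the amide carbonyl could offer an electrostatic contact at the transition state and that a small penalty near C5-C3 could offset it. The forecaster expected the two barriers to be about the same, with a gap between them too slight to count as a real difference.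

Unless something else is named, an energy here is an electronic energy at ωB97M-V/def2-TZVP on geometries from B3LYP-D3(BJ)/def2-SVP in the gas phase and a barrier is counted from the separated molecules. As for the order of the two barriers, the blind forecast that the two barriers would come out about the same does not hold: the barrier in electronic energy above the separated molecules at ωB97M-V/def2-TZVP//B3LYP-D3(BJ)/def2-SVP in the gas phase for the dimethylcarbamoyl member, 11.7 kcal/mol, is lower than that for the ethoxy member, 13.4 kcal/mol. The blind forecast of 0.6 kcal/mol for the gap between the two barriers in electronic energy above the separated molecules at ωB97M-V/def2-TZVP//B3LYP-D3(BJ)/def2-SVP in the gas phase came out 1.1 kcal/mol too small. How far apart do the two barriers stand? The barrier in electronic energy above the separated molecules at ωB97M-V/def2-TZVP//B3LYP-D3(BJ)/def2-SVP in the gas phase of the dimethylcarbamoyl member lies 1.7 kcal/mol below that of the ethoxy member.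

What has to be known next is what each transition state looks like, and that needs a convention: by bond order is meant the Wiberg bond order in the IAO basis, by charge the IAO charge, at B3LYP-D3(BJ)/def2-SVP. Where on the path do the two saddle points lie? The transition state is early in both members. The change hangs on C3, one end of C5-C3, and O2-C9 closes the ring at the other alkyne carbon. Is one new bond further along than the other in either member? O2-C9 and C5-C3 are about equally far along at the transition state of the dimethylcarbamoyl member, and at the transition state of the ethoxy member, O2-C9 and C5-C3 are about equally far along.

Does one member differ from the other in the progress of these bonds, or in the charges on the four atoms that gain a bond? The two members are about the same in the share of its change in bond order that C5-C3 has made, the share of its change in bond order that O2-C9 has made, the charge on C5, the charge on O2, the charge on C3 and the charge on C9, all at the transition state.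

Where does the step end for each member? The reaction energy in electronic energy between the separate, relaxed molecules of the two sides at ωB97M-V/def2-TZVP//B3LYP-D3(BJ)/def2-SVP in the gas phase for the ethoxy member, -46.4 kcal/mol, and that for the dimethylcarbamoyl member, -45.7 kcal/mol, are about the same.

Does a second method give a gap as well? The barrier in electronic energy above the separated molecules at B3LYP-D3(BJ)/def2-SVP in the gas phase for the ethoxy member, 9.0 kcal/mol, is higher than that for the dimethylcarbamoyl member, 7.1 kcal/mol.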